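`CC(C)(C1CCCC1)[c:2]1[n:1][s:7][c:9](=O)[o:3]1>>CC(C)(C1CCCC1)[C:2]#[N+:1][S-:7].O=[C:9]=[O:3]`

`CC(=O)C(C)(C)[c:2]1[n:1][s:7][c:9](=O)[o:3]1>>CC(=O)C(C)(C)[C:2]#[N+:1][S-:7].O=[C:9]=[O:3]`

Each of the two reactions drawn here, read from left to right, is a loss of carbon dioxide from a 1,3,4-oxathiazol-2-one to a nitrile sulfide.

Same in both: a five-membered ring of carbon, nitrogen, sulfur, carbon and oxygen. Going round it: C2, N1, S7, C9, O3, and back to C2. C9 also bears a carbonyl oxygen outside the ring. The first scheme is the cyclopentyl member, the second the acetyl member.

Two ring bonds break in each reaction, C2-O3 and S7-C9, and no new bond forms as drawn. C2-N1 ends up drawn as a triple bond, C9-O3 as a double bond.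

C2 bears a carbon outside the ring, and that carbon carries two methyl groups in both members. The one change is the third group on this carbon: a cyclopentyl group in the cyclopentyl member, attached through a ring carbon, and an acetyl group in the acetyl member, attached through its carbonyl carbon. The changed group stands on the neighbour of C2, and no bond of it is touched.

The fragment with C9 and O3 is carbon dioxide. The other fragment is the nitrile sulfide, a chain of C2, N1 and S7 with the nitrogen-sulfur bond intact, a positive formal charge on N1 and a negative one on S7.

The numbers compared are electronic energies in the gas phase; which barrier is the lower is said only for gaps over 1.0 kcal/mol; for either member a barrier is the height above the reactant at its lowest located minimum; the geometries come from B3LYP-D3(BJ)/def2-SVP for both levels.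

At B3LYP-D3(BJ)/def2-SVP, the cyclopentyl member has a barrier of 30.9 kcal/mol and the acetyl member one of 32.1 kcal/mol, a gap of 1.2 kcal/mol with the cyclopentyl member as the lower.

For the cyclopentyl member the barrier at B3LYP-D3(BJ)/def2-TZVP is 29.3 kcal/mol, for the acetyl member it is 31.2 kcal/mol: the cyclopentyl member has the lower barrier, by 1.9 kcal/mol.

With the change of level the cyclopentyl member's barrier moves by -1.6 kcal/mol and the acetyl member's by -0.9 kcal/mol: the gap (the acetyl member's barrier less the cyclopentyl member's) goes from +1.2 kcal/mol to +1.9 kcal/mol and so moves by 0.7 kcal/mol.

For the 189 pairs counted in this class, which 157 reactions make up, 0.6 kcal/mol is the median size of a barrier's move and 0.2 kcal/mol that of a gap's; eight of ten gaps move by 0.4 kcal/mol or less; of the 73 pairs whose gap is called at B3LYP-D3(BJ)/def2-SVP, the order at B3LYP-D3(BJ)/def2-TZVP is the same in 72, the reverse in none and too close to call in 1; the class's count takes in this pair too.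

For a further pair of this class, carry the gap over from B3LYP-D3(BJ)/def2-SVP to B3LYP-D3(BJ)/def2-TZVP unchanged and allow 0.4 kcal/mol, which covers eight cases of ten; a barrier by itself moves by 0.6 kcal/mol in the median, at least twice as far as a gap (0.2 kcal/mol); what is counted is what the change of level does to a pair's gap, not the error of either level.

This pair's own move of the gap, 0.7 kcal/mol, lies beyond the 0.4 kcal/mol that covers eight cases of ten; and the order stands: the lower barrier is the cyclopentyl member's at B3LYP-D3(BJ)/def2-SVP and at B3LYP-D3(BJ)/def2-TZVP.

How often such an estimate holds was counted on some computed cases of the class; for further cases it may hold less often.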